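Bonds to make, reading `COC(=O)[N:6]=[N+:1]=[N-:8].CC(=O)OC[C:4]#[C:7]C>>COC(=O)[n:6]1[n:1][n:8][c:7](C)[c:4]1COC(C)=O`: N6-C4 and N8-C7. Bonds to break: none as drawn. C4-C7 is drawn triple on the left and N1-N8 double, and both atom pairs stay bonded as members of the new ring. Quick inventory for later me. N6, N1 and N8 form a chain of three nitrogens, with formal plus on N1 and formal minus on N8, and N6 carries the methoxycarbonyl group. C4 carries the acetoxymethyl group and C7 carries a methyl group. N6 and N8 are the two ends of the chain, and C4 and C7 are the two carbons of the triple bond, so a ring closes. Going round the product ring: N6, N1, N8, C7, C4, five atoms in all. Two bonds form in this one drawn step.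

The step drawn here, read from left to right, is a 1,3-dipolar cycloaddition of an azide to an alkyne.

The saddle point and the minima on both sides were optimised at B3LYP-D3(BJ)/def2-SVP. Every other level here is a single point on those geometries. Open questions: how high is the barrier at the level of the geometries, what does each of the other levels give, and how large is each shift?

For the energies, what follows is electronic energy at B3LYP-D3(BJ)/def2-SVP in the gas phase, with each barrier counted from the separated molecules, wherever nothing else is named. The calculation finds a 13.6 kcal/mol barrier at B3LYP-D3(BJ)/def2-SVP in the gas phase, in electronic energy, above the separated molecules. Keeping the basis set and changing the functional, the same geometries give a 14.4 kcal/mol barrier at PBE0-D3(BJ)/def2-SVP//B3LYP-D3(BJ)/def2-SVP in the gas phase, in electronic energy, above the separated molecules. With another functional and another basis set, those geometries yield a 20.6 kcal/mol barrier at M06-2X/6-311+G(d,p)//B3LYP-D3(BJ)/def2-SVP in the gas phase, in electronic energy, above the separated molecules. The remaining level comes in at a 21.1 kcal/mol barrier at ωB97M-V/def2-TZVP//B3LYP-D3(BJ)/def2-SVP in the gas phase, in electronic energy, above the separated molecules.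

Now the whole step, from the two starting molecules to the five-membered ring. The level of the geometries gives a -68.9 kcal/mol reaction energy at B3LYP-D3(BJ)/def2-SVP in the gas phase, in electronic energy, between the separate, relaxed molecules of the two sides. Next in the same sequence stands a -77.1 kcal/mol reaction energy at PBE0-D3(BJ)/def2-SVP//B3LYP-D3(BJ)/def2-SVP in the gas phase, in electronic energy, between the separate, relaxed molecules of the two sides. After that comes a -66.6 kcal/mol reaction energy at M06-2X/6-311+G(d,p)//B3LYP-D3(BJ)/def2-SVP in the gas phase, in electronic energy, between the separate, relaxed molecules of the two sides. The sequence closes with a -67.4 kcal/mol reaction energy at ωB97M-V/def2-TZVP//B3LYP-D3(BJ)/def2-SVP in the gas phase, in electronic energy, between the separate, relaxed molecules of the two sides.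

Back to the barrier, for the shifts, taking the levels in the same sequence. In electronic energy in the gas phase, the change from B3LYP-D3(BJ)/def2-SVP to PBE0-D3(BJ)/def2-SVP//B3LYP-D3(BJ)/def2-SVP moves the barrier, counted from the separated molecules, by 0.8 kcal/mol: the two values count as about the same. For the next level, in electronic energy in the gas phase, the change from B3LYP-D3(BJ)/def2-SVP to M06-2X/6-311+G(d,p)//B3LYP-D3(BJ)/def2-SVP raises the barrier, counted from the separated molecules, by 7.0 kcal/mol. For the remaining level, in electronic energy in the gas phase, the change from B3LYP-D3(BJ)/def2-SVP to ωB97M-V/def2-TZVP//B3LYP-D3(BJ)/def2-SVP raises the barrier, counted from the separated molecules, by 7.5 kcal/mol.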